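`CC(=O)N(C)[C:8](=[CH2:4])[CH2:2][S@@:7](C)=[O:1]`

One group separates the two reactants, and it stands on C8. The acetyl(methyl)amino member is `[CH2:4]=[C:8]([CH2:2][S@@:7](C)=[O:1])N(C)C(C)=O`, where the nitrogen of the group is bonded to C8. The (methoxycarbonyl)methyl member is `[CH2:4]=[C:8](CC(=O)OC)[CH2:2][S@@:7](C)=[O:1]`, where a methylene carbon carrying the ester group is bonded to C8.

Both undergo the same change of bonds, drawn here for the acetyl(methyl)amino member: `CC(=O)N(C)[C:8](=[CH2:4])[CH2:2][S@@:7](C)=[O:1]>>CC(=O)N(C)[C:8]([CH2:4][O:1][S:7]C)=[CH2:2]`. C4-O1 forms and C2-S7 breaks. S7-O1 drops to a single bond, C4-C8 drops to a single bond and C8-C2 rises to a double bond. No bond to C8 forms or breaks, yet C8 belongs to the reacting atoms, which form a ring of five atoms at the transition state: C4, O1, S7, C2 and C8. The group therefore sits directly on that ring.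

What does this group do to the barrier? What happens at each transition state? Where does the step end?

The barrier comes first, and what follows is electronic energy at ωB97M-V/def2-TZVP on geometries from B3LYP-D3(BJ)/def2-SVP in the gas phase wherever nothing else is named, with each barrier counted from the reactant at its lowest located minimum. In the calculation, going from the (methoxycarbonyl)methyl member to the acetyl(methyl)amino member lowers the barrier in electronic energy above the reactant at its lowest located minimum at ωB97M-V/def2-TZVP//B3LYP-D3(BJ)/def2-SVP in the gas phase by 3.0 kcal/mol, from 29.9 kcal/mol to 26.9 kcal/mol.

Now the transition states, where by bond order is meant the Wiberg bond order in the IAO basis, by charge the IAO charge, at B3LYP-D3(BJ)/def2-SVP. The forming bond C4-O1 and the breaking bond C2-S7 each start from a neighbour of C8, and the question is how they stand against each other. Which of the two has come further with the acetyl(methyl)amino group? Here, C2-S7 is further along than C4-O1 at the transition state of the acetyl(methyl)amino member. And with the (methoxycarbonyl)methyl group? In that structure, at the transition state of the (methoxycarbonyl)methyl member, C4-O1 is less advanced than C2-S7.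

How far have the bonds come on average, what charges do the reacting atoms carry, and how evenly do the bonds change? For these, the two members are about the same in the mean share of their change in bond order that the two forming and breaking bonds have made, the charge on C4, the charge on C2, the charge on S7, the charge on O1 and the synchronicity, all at the transition state. As for the place of the saddle point on the path, the transition state is central in both members.

Where does the step end? At the far side of the path, the reaction energy in electronic energy between the separate, relaxed molecules of the two sides at ωB97M-V/def2-TZVP//B3LYP-D3(BJ)/def2-SVP in the gas phase for the acetyl(methyl)amino member, 1.0 kcal/mol, is lower than that for the (methoxycarbonyl)methyl member, 2.1 kcal/mol.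

Back to the barriers, where the barrier in electronic energy above the reactant at its lowest located minimum at B3LYP-D3(BJ)/def2-SVP in the gas phase for the (methoxycarbonyl)methyl member, 15.8 kcal/mol, and that for the acetyl(methyl)amino member, 14.9 kcal/mol, are about the same.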